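`C[C:6](=[S:2])[O:9][c:5]1ccc(-c2c(F)c(F)c(F)c(F)c2F)cc1>>C[C:6]([S:2][c:5]1ccc(-c2c(F)c(F)c(F)c(F)c2F)cc1)=[O:9]`

`C[C:6](=[S:2])[O:9][c:5]1ccc(C2CC2)cc1>>C[C:6]([S:2][c:5]1ccc(C2CC2)cc1)=[O:9]`

Read from left to right, both reactions drawn here are of one class: each is a 1,3 shift of an aryl group from oxygen to sulfur in O-aryl thiono compounds.

The single change between the two structures is the group on the ring carbon opposite C5: the pentafluorophenyl member carries a pentafluorophenyl group there, and the cyclopropyl member carries a cyclopropyl group. The pentafluorophenyl group is a second benzene ring, joined through one carbon-carbon single bond, with a fluorine on each of its other five carbons. The cyclopropyl group is a three-membered carbon ring, joined through one of its carbons.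

Each reactant is an aryl ester of thioacetic acid. Its central carbon, C6, carries a methyl group, a double bond to the sulfur S2 and a single bond to the oxygen O9. O9 is bonded in turn to C5, a carbon of the benzene ring. The same atoms react in both members: C5-S2 forms and C5-O9 breaks, so the ring ends up on S2. O9-C6 rises to a double bond and C6-S2 drops to a single bond.

The changed group sits on none of the reacting atoms and on neither ring carbon next to C5. Two ring carbons lie between its point of attachment and C5, going either way round the ring. The products are thioesters in which S2 links C6 to the ring and O9 is a carbonyl oxygen on C6.

The numbers compared are electronic energies in the gas phase; no structure is optimised anew for either level: the geometries are those of B3LYP-D3(BJ)/def2-SVP; two barriers that lie 1.0 kcal/mol or less apart count as too close to call; either member's barrier starts from the reactant at its lowest located minimum.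

The pentafluorophenyl member's barrier stands at 40.8 kcal/mol and the cyclopropyl member's at 42.7 kcal/mol at B3LYP-D3(BJ)/def2-SVP: the pentafluorophenyl member has the lower barrier, by 1.9 kcal/mol.

At ωB97M-V/def2-TZVP the barrier is 42.7 kcal/mol for the pentafluorophenyl member and 44.9 kcal/mol for the cyclopropyl member; between the two lies a gap of 2.2 kcal/mol, the pentafluorophenyl member being the lower.

From B3LYP-D3(BJ)/def2-SVP to ωB97M-V/def2-TZVP the pentafluorophenyl member's barrier moves by +1.9 kcal/mol and the cyclopropyl member's by +2.2 kcal/mol; the gap between the two, counted as the cyclopropyl member's barrier less the pentafluorophenyl member's, changes from +1.9 kcal/mol to +2.2 kcal/mol, by 0.3 kcal/mol.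

Among 43 counted pairs that 48 reactions of the class form, the median size of a barrier's move is 1.8 kcal/mol, that of a gap's move 0.2 kcal/mol; 0.5 kcal/mol or less is the move of eight gaps in ten; where the gap is called at B3LYP-D3(BJ)/def2-SVP, in 13 pairs, the order holds at ωB97M-V/def2-TZVP in 13, turns in none and is too close to call in none; this pair is among those counted.

When a further pair of the class is taken up, what the gap is at B3LYP-D3(BJ)/def2-SVP serves as the estimate at ωB97M-V/def2-TZVP, and eight of ten stay within 0.5 kcal/mol of that; the barriers themselves move at least twice as far: 1.8 kcal/mol in the median against 0.2 kcal/mol; the 0.5 kcal/mol comes from the spread of the gaps' moves and says nothing of the error of either level.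

Here the gap moves by 0.3 kcal/mol, which is within the allowance of 0.5 kcal/mol; the order of the two holds, with the pentafluorophenyl member the lower at B3LYP-D3(BJ)/def2-SVP as at ωB97M-V/def2-TZVP.

How often such an estimate holds was counted on some computed cases of the class; for further cases it may hold less often.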